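Notes to self on this azide cycloaddition, starting from what sits where. In the azide `CC(C)(C)[N:2]=[N+:8]=[N-:4]`, N2 carries the tert-butyl group, N8 is the middle nitrogen with the formal plus charge, and N4 is the bare terminal nitrogen with the formal minus charge. In the alkene `N#C[C:3](C#N)=[CH2:7]`, C3 carries two cyano groups and C7 is a methylene end with two hydrogens. One end of the azide is loaded and the other is bare, and the same goes for the alkene. Two orientations are therefore possible.

One way is the substituted carbon at substituted nitrogen path, drawn as `CC(C)(C)[N:2]=[N+:8]=[N-:4].N#C[C:3](C#N)=[CH2:7]>>CC(C)(C)[N:2]1[N:8]=[N:4][CH2:7][C:3]1(C#N)C#N`. Here N2-C3 forms and N4-C7 forms, and the ring that closes is `CC(C)(C)N1N=NCC1(C#N)C#N`. The other way is the substituted carbon at terminal nitrogen path, drawn as `CC(C)(C)[N:2]=[N+:8]=[N-:4].N#C[C:3](C#N)=[CH2:7]>>CC(C)(C)[N:2]1[N:8]=[N:4][C:3](C#N)(C#N)[CH2:7]1`. Here N2-C7 forms and N4-C3 forms, and the ring that closes is `CC(C)(C)[N:2]1[CH2:7][C:3](C#N)(C#N)[N:4]=[N:8]1`. Each product ring has five atoms, and each keeps a nitrogen-nitrogen double bond between N8 and N4. In both products C3-C7 drops to a single bond and N2-N8 drops to a single bond. What separates the two drawings is the neighbour of N2: the dicyano carbon in one ring, the methylene carbon in the other.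

Before any numbers, here is what a forecaster working blind would expect. The forecaster judged that the alkene would be strongly electron-poor and that the azide would supply the electrons. The forecaster thought that the occupied orbital of the azide would be the decisive one and that it would be largest on N2. The forecaster reasoned that the two cyano groups would pull the empty orbital of the alkene away from C3 and onto C7. One would then expect the best overlap to join N2 to C7 and to leave N4 for C3. The forecaster argued that N2 beside C3 would push the tert-butyl group toward the cyano groups. N2 beside C7 should cost nothing of that sort. The forecaster expected that both arguments would point the same way and that the substituted carbon at terminal nitrogen path would have the lower barrier. The forecaster guessed a size for the gap as well.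

The setting, unless another is named: electronic energy, ωB97M-V/def2-TZVP//B3LYP-D3(BJ)/def2-SVP, the gas phase, with a barrier measured from the separated molecules. On the two barriers, the blind forecast that the substituted carbon at terminal nitrogen path would have the lower barrier holds: the barrier in electronic energy above the separated molecules at ωB97M-V/def2-TZVP//B3LYP-D3(BJ)/def2-SVP in the gas phase on the substituted carbon at terminal nitrogen path, 12.5 kcal/mol, is lower than that on the substituted carbon at substituted nitrogen path, 16.2 kcal/mol. The blind forecast of 3.0 kcal/mol for the gap by which the substituted carbon at terminal nitrogen path would lie below the other, both barriers taken in electronic energy above the separated molecules at ωB97M-V/def2-TZVP//B3LYP-D3(BJ)/def2-SVP in the gas phase, came out 0.7 kcal/mol too small, which counts as a hit.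

Set side by side, the barrier in electronic energy above the separated molecules at ωB97M-V/def2-TZVP//B3LYP-D3(BJ)/def2-SVP in the gas phase of the substituted carbon at substituted nitrogen path lies 3.7 kcal/mol above that of the substituted carbon at terminal nitrogen path. The substituted carbon at terminal nitrogen path is favoured over the substituted carbon at substituted nitrogen path, of the paths computed.

Now the transition states themselves, the part I want to remember. Each one has the reacting atoms in a ring of five atoms. How far has each new bond come there? Bond orders are Wiberg bond orders in the IAO basis, at B3LYP-D3(BJ)/def2-SVP. Start with the substituted carbon at substituted nitrogen path: N2-C3 has covered 27% of the way to its product bond order at the transition state of the substituted carbon at substituted nitrogen path, and N4-C7 has covered 53% of the way to its product bond order. Put as a relation between the two bonds, at the transition state of the substituted carbon at substituted nitrogen path, N2-C3 is less advanced than N4-C7. Same question on the other path: N2-C7 has covered 49% of the way to its product bond order at the transition state of the substituted carbon at terminal nitrogen path, and N4-C3 has covered 24% of the way to its product bond order. Here the relation reads differently in labels: at the transition state of the substituted carbon at terminal nitrogen path, N2-C7 is further along than N4-C3. Worth keeping straight which partners these are. The bond at C7 goes to N4 on one path and to N2 on the other, and the bond at C3 goes to N2 on one path and to N4 on the other.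

Overall shape of the two saddle points next: the two paths are about the same in the mean share of their change in bond order that the two forming bonds have made and the synchronicity, all at the transition state. As for the place along the path, the transition state is early in both paths.

One more look at the barriers, with the energies taken at the geometry's own level: the barrier in electronic energy above the separated molecules at B3LYP-D3(BJ)/def2-SVP in the gas phase on the substituted carbon at substituted nitrogen path, 9.6 kcal/mol, is higher than that on the substituted carbon at terminal nitrogen path, 8.1 kcal/mol. On the product side, the reaction energy in electronic energy between the separate, relaxed molecules of the two sides at ωB97M-V/def2-TZVP//B3LYP-D3(BJ)/def2-SVP in the gas phase on the substituted carbon at terminal nitrogen path, -22.0 kcal/mol, and that on the substituted carbon at substituted nitrogen path, -21.9 kcal/mol, are about the same.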